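The azide `Clc1cccc([N:8]=[N+:2]=[N-:7])c1` carries its chlorophenyl ring on N8, with the chlorine meta to the azide group, while N2 stands in the middle and N7 at the far end bears no group. The alkene `CC(=O)O[CH:5]=[CH2:9]` has the acetate oxygen on C5, and C9 is a plain methylene end. Two bonds must form to reach `CC(=O)O[C@@H:5]1[N:7]=[N:2][N:8](c2cccc(Cl)c2)[CH2:9]1`: N8-C9 and N7-C5. The new ring holds five atoms: C5, N7, N2, N8 and C9.

The step drawn here, read from left to right, is a 1,3-dipolar cycloaddition of an azide to an alkene.

How high is the climb to the saddle point? Which kind of energy goes into that number, and from which zero is it counted?

To begin, here the level is ωB97M-V/def2-TZVP//B3LYP-D3(BJ)/def2-SVP in the gas phase, energies are told in electronic energy and a barrier is measured from the separated molecules, save where something else is named. The saddle point carries a barrier that comes to 21.6 kcal/mol in electronic energy above the separated molecules at ωB97M-V/def2-TZVP//B3LYP-D3(BJ)/def2-SVP in the gas phase. Once the vibrations enter through their zero-point motion, the calculation has a barrier that comes to 22.7 kcal/mol in electronic energy with zero-point energy above the separated molecules at ωB97M-V/def2-TZVP//B3LYP-D3(BJ)/def2-SVP in the gas phase. The next entry is a barrier that comes to 22.1 kcal/mol in enthalpy above the separated molecules at ωB97M-V/def2-TZVP//B3LYP-D3(BJ)/def2-SVP in the gas phase. Then comes a barrier that comes to 35.7 kcal/mol in free energy (harmonic, 1 atm) above the separated molecules at ωB97M-V/def2-TZVP//B3LYP-D3(BJ)/def2-SVP in the gas phase.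

The treatment of low modes after Grimme places each vibration's entropy between that of a harmonic oscillator and that of a free rotor, closer to the rotor the softer the vibration, while zero-point energy and enthalpy stay harmonic. That treatment gives a barrier that comes to 36.9 kcal/mol in free energy (low modes after Grimme, 1 atm) above the separated molecules at ωB97M-V/def2-TZVP//B3LYP-D3(BJ)/def2-SVP in the gas phase.

The standard state is the remaining switch. Changing it gives a barrier that comes to 33.8 kcal/mol in free energy (harmonic, 1 M) above the separated molecules at ωB97M-V/def2-TZVP//B3LYP-D3(BJ)/def2-SVP in the gas phase. The same change under the Grimme treatment gives a barrier that comes to 35.0 kcal/mol in free energy (low modes after Grimme, 1 M) above the separated molecules at ωB97M-V/def2-TZVP//B3LYP-D3(BJ)/def2-SVP in the gas phase.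

All of these count from the separated molecules. The other possible zero is the complex that the two partners form. That start gives a barrier that comes to 23.8 kcal/mol in electronic energy above the complex of the two partners at ωB97M-V/def2-TZVP//B3LYP-D3(BJ)/def2-SVP in the gas phase. For the free energy, the calculation has a barrier that comes to 26.9 kcal/mol in free energy (harmonic, 1 M) above the complex of the two partners at ωB97M-V/def2-TZVP//B3LYP-D3(BJ)/def2-SVP in the gas phase.

How far apart do the two zeros lie? Counted from the complex of the two partners the barrier in electronic energy at B3LYP-D3(BJ)/def2-SVP in the gas phase is 5.7 kcal/mol higher than counted from the separated molecules. One caution: in a basis of this size each partner borrows the other's basis functions once the two are close, which lowers the complex and the transition state by a few kcal/mol against the separated molecules (basis-set superposition).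

Where does the step lead? The ring closure delivers a -28.2 kcal/mol reaction energy in electronic energy between the minima at the two ends of the path at ωB97M-V/def2-TZVP//B3LYP-D3(BJ)/def2-SVP in the gas phase. The geometry method shows a -21.6 kcal/mol reaction energy in electronic energy between the minima at the two ends of the path at B3LYP-D3(BJ)/def2-SVP in the gas phase.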